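Drawn with its labels, the step is `C/[N:3]=[CH:7]/[CH-:1][N+:2]#[C:8]C1CCCC1>>C[n:3]1[cH:7][cH:1][n:2][c:8]1C1CCCC1`, with a methyl group on N3 and a cyclopentyl group on C8. The step drawn here, read from left to right, is a ring closure of a C-imidoyl nitrile ylide to an imidazole. The reactant `C/[N:3]=[CH:7]/[CH-:1][N+:2]#[C:8]C1CCCC1` is an open chain that runs from N3 through C7, C1 and N2 to C8, which places the two substituted ends four bonds apart as drawn. Its formula carries a double bond at N3, to C7, and a triple bond at N2, to C8. Two formal charges stand on neighbouring atoms: the negative one on C1, which bears one hydrogen, and the positive one on N2. N2 itself carries no substituent. The product `C[n:3]1[cH:7][cH:1][n:2][c:8]1C1CCCC1` is a neutral imidazole, a five-membered ring made up of N3, C7, C1, N2 and C8, and it has neither formal charge. The two sides are isomers: no atom enters or leaves. One new bond appears, C8-N3, which closes the ring, and no link between two atoms is lost outright. The other changes are changes of bond order. Written in a Kekulé form of the ring, C7-N3 drops to a single bond, C1-C7 rises to a double bond, and C8-N2 drops from triple to double. Each reaction energy is the difference between the reactant and the product, each at its lowest located minimum: what the product side has, less what the reactant side has; the level is B3LYP-D3(BJ)/def2-SVP in the gas phase, for geometries and harmonic frequencies too; throughout this class one molecule becomes another; free energies are for ideal gases at 298.15 K, each species at 1 atm; the entropy term of a correction is minus that temperature times the change of entropy, so a loss of entropy gives it a plus sign. This step has an electronic reaction energy of -56.6 kcal/mol; in free energy it stands at -53.1 kcal/mol: a correction of +3.5 kcal/mol. By itself the entropy term is +1.6 kcal/mol: no molecule is gained or lost, so almost none of the free motion becomes vibration, or vibration free motion; beside the entropy term stands +1.9 kcal/mol of zero-point energy and thermal enthalpy. For the 17,607 computed steps of whatever class in which one molecule becomes another, the largest with 26 non-hydrogen atoms, the corrections have their median at +0.1 kcal/mol; -1.6 kcal/mol to +3.1 kcal/mol holds four in five; without a class to go by, the rule by the count of molecules gives the estimate: the electronic reaction energy itself, with a margin of 3.0 kcal/mol. Narrowed to this class (77 counted steps) the median correction is +4.9 kcal/mol and four in five fall between +3.8 kcal/mol and +5.8 kcal/mol; this step lies under that range. The class's own rule puts the reaction energy in free energy of a further step of the class at its electronic reaction energy plus 4.9 kcal/mol, margin 1.1 kcal/mol, and at least four in five of the counted corrections lie that near the median; what the margin covers is the correction's spread, not the error of a reaction energy. This step by the count of molecules: -56.6 kcal/mol unchanged, against -53.1 kcal/mol from the calculation, a gap of 3.5 kcal/mol, outside the count's margin of 3.0 kcal/mol. Worked with the class's median, -56.6 kcal/mol plus 4.9 kcal/mol comes to -51.7 kcal/mol, which lies 1.4 kcal/mol from the computed -53.1 kcal/mol, outside the class's margin of 1.1 kcal/mol; here the class's rule comes nearer. On the same geometries the more reliable ωB97M-V/def2-TZVP gives this step an electronic reaction energy of -64.7 kcal/mol.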